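`C=C/[CH:8]=[CH:7]\[CH:6]=[CH:2]/[CH2:3]C(F)(F)F>>C=C[CH2:8]/[CH:7]=[CH:6]\[CH:2]=[CH:3]\C(F)(F)F`

`C=C/[CH:8]=[CH:7]\[CH:6]=[CH:2]/[CH2:3]OC(F)(F)F>>C=C[CH2:8]/[CH:7]=[CH:6]\[CH:2]=[CH:3]\OC(F)(F)F`

The two reactions drawn here belong to one class: read from left to right, each is a [1,5]-sigmatropic hydrogen shift.

The single change sits on C3: the trifluoromethyl member has a trifluoromethyl group there, bonded through its carbon, and the trifluoromethoxy member has a trifluoromethoxy group there, bonded through its oxygen. Everything else in the two drawings is identical, labels included. Each reactant is an open-chain triene. Walking along the chain from the free end: a vinyl group on C8, then C8 doubly bonded to C7, C7 singly bonded to C6, C6 doubly bonded to C2, and C2 singly bonded to C3. C3 is a saturated carbon carrying H3, a second hydrogen and the changed group. In both members the H3-C8 bond forms and the H3-C3 bond breaks. C2-C6 drops to a single bond, and so does C7-C8. C3-C2 rises to a double bond, and so does C6-C7. The changed group therefore stands directly on a reacting atom: C3 is the carbon that gives up H3. Each product is a conjugated diene, with double bonds at C6-C7 and C3-C2 and the changed group on C3. C8 is now saturated, holding the former H3, a second hydrogen and the untouched vinyl group.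

Two barriers that lie 1.0 kcal/mol or less apart count as too close to call; every barrier below is computed at B3LYP-D3(BJ)/def2-SVP in the gas phase; the two barriers have the same kind of zero: the reactant at its lowest located minimum; both kinds of energy are computed on one set of geometries, optimised at B3LYP-D3(BJ)/def2-SVP, with the harmonic frequencies from there; the zero-point-corrected energy is the electronic energy plus the zero-point energy of the harmonic vibrations.

For the trifluoromethyl member the barrier in electronic energy is 40.3 kcal/mol, for the trifluoromethoxy member it is 36.7 kcal/mol: the trifluoromethoxy member has the lower barrier, by 3.6 kcal/mol.

In the zero-point-corrected energy, the trifluoromethyl member has a barrier of 36.8 kcal/mol and the trifluoromethoxy member one of 33.0 kcal/mol; the gap is 3.8 kcal/mol, and the lower barrier is the trifluoromethoxy member's.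

With the change of the kind of energy the trifluoromethyl member's barrier moves by -3.5 kcal/mol and the trifluoromethoxy member's by -3.7 kcal/mol; with its sign, as the trifluoromethoxy member's barrier less the trifluoromethyl member's, the gap reads -3.6 kcal/mol and then -3.8 kcal/mol: a move of 0.2 kcal/mol.

Across 155 counted pairs of 114 reactions in this class, the sizes of the moves have these medians: 3.0 kcal/mol for a barrier, 0.1 kcal/mol for a gap; for eight of ten gaps the move is 0.2 kcal/mol or less; where the gap is called in electronic energy, in 61 pairs, the order holds in the zero-point-corrected energy in 59, turns in none and is too close to call in 2; this pair is one of those counted.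

As for a further pair of this class, carry the gap over from electronic energy to the zero-point-corrected energy unchanged and allow 0.2 kcal/mol, which covers eight cases of ten; against a gap's 0.1 kcal/mol, a barrier's own median move is 3.0 kcal/mol: twice as much or more; none of these numbers says how accurate the harmonic treatment is.

This pair's gap moves by 0.2 kcal/mol, within the allowance of 0.2 kcal/mol; the trifluoromethoxy member has the lower barrier in electronic energy and in the zero-point-corrected energy alike: the order holds.

How often such an estimate holds was counted on some computed cases of the class; for further cases it may hold less often.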